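The bonds to be made and broken are named by the atom labels of the reaction `O=[c:8]1[o:7][n:1][c:4](-[c:6]2ccc(Oc3ccccc3)nc2)[o:3]1>>O=[C:8]=[O:7].c1ccc(Oc2cc[c:6]([N:1]=[C:4]=[O:3])cn2)cc1`. As drawn, from left to right, this step is a loss of carbon dioxide from a dioxazolone to an isocyanate (the Lossen type). C6-N1 is the one bond to be made; C6-C4, N1-O7 and C8-O3 are the three to be broken. The reactant holds a five-membered ring of C8, O7, N1, C4 and O3, and no formal charge is drawn on any of its atoms. C8 is bonded to the two ring oxygens O7 and O3 and also bears an unlabelled carbonyl oxygen outside the ring. N1 is bonded to O7 and, through a double bond in the ring, to C4. C4 is bonded to O3 and bears the pyridine ring through C6. C6 is a carbon of that pyridine, para to the ring carbon that carries a phenoxy group, and this carbon is next to the pyridine nitrogen. The bonds N1-O7 and C8-O3 both belong to the five-membered ring, and their loss divides it into two fragments: C8 with O7 and the carbonyl oxygen, and N1 with C4 and O3. C6-C4 is the link between the five-membered ring and the pyridine, and C6-N1 is the new link to that pyridine carbon. The pyridine and the phenoxy group keep all their other bonds. O7-C8 rises to a double bond, which gives carbon dioxide. C4-O3 rises to a double bond, and C6 now bears the isocyanate group, with N1 as its nitrogen and C4 as its carbon. Both barriers count from the reactant at its lowest located minimum, at B3LYP-D3(BJ)/def2-SVP in the gas phase, with geometries and harmonic frequencies of that level; in this class one molecule passes through the saddle point. Added here is the change in zero-point energy, the energy that a molecule's vibrations keep even at absolute zero. A correction of -3.1 kcal/mol leads from 41.4 kcal/mol in electronic energy to 38.3 kcal/mol with zero-point energy. In the 233 reactions counted for this class the median correction is -3.2 kcal/mol, four in five from -3.3 kcal/mol to -3.0 kcal/mol. Taking 3.2 kcal/mol off the electronic barrier of each of these reactions gave the one with zero-point energy to within 0.2 kcal/mol in at least four cases in five: the margin to keep. 41.4 kcal/mol less 3.2 kcal/mol leaves 38.2 kcal/mol; computed: 38.3 kcal/mol; the gap, 0.1 kcal/mol, lies inside the margin.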